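A: Here is the step as drawn: `c1cncc(-c2ccc[c:4]([N:7]=[N+:3]=[N-:2])[n:6]2)c1>>c1cncc(-c2ccc[c:4]3[n:7][n:3][n:2][n:6]23)c1`. The azide group sits on C4, and C4 is bonded to the ring nitrogen N6. The azide chain runs from C4 through N7 and N3 to N2, with a formal positive charge on N3 and a formal negative charge on N2. On the other side of N6, the neighbouring ring carbon carries a second pyridine ring.

B: Which bond is new on the right-hand side?

A: N6-N2 forms. It closes a five-membered ring of C4, N7, N3, N2 and N6, and the product is drawn with formal charges nowhere. The second pyridine ring stays as it is.

B: So what do we call the step?

A: As drawn, from left to right, this step is an azide-tetrazole ring closure.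

B: That leaves the open questions. How high is the barrier to bringing N2 onto N6? How far does that number differ from level to level? And which sign does the reaction energy carry at each level?

A: The saddle point and the minima on both sides were optimised at B3LYP-D3(BJ)/def2-SVP, and each other level is a single point on those geometries. What follows is electronic energy at B3LYP-D3(BJ)/def2-SVP in the gas phase wherever nothing else is named, with each barrier counted from the reactant at its lowest located minimum.

B: Shifts come first. What does the first of the other levels do to the barrier?

A: In electronic energy in the gas phase, the change from B3LYP-D3(BJ)/def2-SVP to M06-2X/def2-TZVP//B3LYP-D3(BJ)/def2-SVP raises the barrier, counted from the reactant at its lowest located minimum, by 2.5 kcal/mol.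

B: And the second?

A: In electronic energy in the gas phase, the change from B3LYP-D3(BJ)/def2-SVP to ωB97X-D/def2-TZVP//B3LYP-D3(BJ)/def2-SVP moves the barrier, counted from the reactant at its lowest located minimum, by 1.0 kcal/mol, which counts as about the same.

B: Those are shifts. What are the barriers themselves?

A: Keeping the structures of the saddle point and of the minima on both sides as B3LYP-D3(BJ)/def2-SVP gave them, the barrier in electronic energy above the reactant at its lowest located minimum in the gas phase is 20.8 kcal/mol at B3LYP-D3(BJ)/def2-SVP, 23.3 kcal/mol at M06-2X/def2-TZVP and 21.8 kcal/mol at ωB97X-D/def2-TZVP.

B: Now the two sides of the step. What separates the azide from the closed ring in energy?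

A: The calculation arrives at a reaction energy in electronic energy between the separate, relaxed molecules of the two sides at B3LYP-D3(BJ)/def2-SVP in the gas phase that comes to 3.2 kcal/mol. Next comes a reaction energy in electronic energy between the separate, relaxed molecules of the two sides at M06-2X/def2-TZVP//B3LYP-D3(BJ)/def2-SVP in the gas phase that comes to -0.5 kcal/mol. Then there is a reaction energy in electronic energy between the separate, relaxed molecules of the two sides at ωB97X-D/def2-TZVP//B3LYP-D3(BJ)/def2-SVP in the gas phase that comes to -1.3 kcal/mol.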